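`C[O:2][C@@:8]1(CC2CC2)[N:7]=[N:6]1`

Let us begin at the board with C8, the carbon that carries everything of interest. It holds a methoxy group through O2, and a methylene that leads on to a cyclopropane ring. Its other two bonds go to N7 and N6, which are double-bonded to each other, so C8, N7 and N6 make up a three-membered ring.

We write the step out in full: `C[O:2][C@@:8]1(CC2CC2)[N:7]=[N:6]1>>C[O:2][C:8]CC1CC1.[N:7]#[N:6]`.

Two bonds break, C8-N7 and C8-N6. On the right, C8 keeps only the methoxy group and the methylene, while N7 and N6 leave as dinitrogen, joined by a triple bond.

As drawn, from left to right, this step is a loss of dinitrogen from a diazirine to a carbene.

Now for what the drawing leaves open. How high is the saddle point between these two ends? When we say "the barrier", which number do we mean, given that one saddle point can carry several? And where does the step end up relative to where it began?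

One convention belongs on the board here: energies are given in electronic energy at ωB97M-V/def2-TZVP//B3LYP-D3(BJ)/def2-SVP in the gas phase, unless something else is named, and a barrier is counted from the reactant at its lowest located minimum.

The calculation gives the step a 29.8 kcal/mol barrier in electronic energy above the reactant at its lowest located minimum at ωB97M-V/def2-TZVP//B3LYP-D3(BJ)/def2-SVP in the gas phase.

That is our starting entry, and we now walk through the kinds of energy one at a time. Zero-point energy comes in next. We write down a 27.8 kcal/mol barrier in electronic energy with zero-point energy above the reactant at its lowest located minimum at ωB97M-V/def2-TZVP//B3LYP-D3(BJ)/def2-SVP in the gas phase.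

What goes on the board for enthalpy? The entry here is a 27.9 kcal/mol barrier in enthalpy above the reactant at its lowest located minimum at ωB97M-V/def2-TZVP//B3LYP-D3(BJ)/def2-SVP in the gas phase.

Free energy is the next kind, with all the modes treated as harmonic. For this one the step has a 27.9 kcal/mol barrier in free energy (harmonic, 1 atm) above the reactant at its lowest located minimum at ωB97M-V/def2-TZVP//B3LYP-D3(BJ)/def2-SVP in the gas phase.

What happens when the low modes get a treatment of their own? In the calculation we find a 27.7 kcal/mol barrier in free energy (low modes after Grimme, 1 atm) above the reactant at its lowest located minimum at ωB97M-V/def2-TZVP//B3LYP-D3(BJ)/def2-SVP in the gas phase.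

One term remains. The standard state of a free energy for a dissolved species fixes the concentration at which that species is counted. Does that choice move our entries? With harmonic modes, the step has a 27.9 kcal/mol barrier in free energy (harmonic, 1 M) above the reactant at its lowest located minimum at ωB97M-V/def2-TZVP//B3LYP-D3(BJ)/def2-SVP in the gas phase.

With the low modes treated separately, we write a 27.7 kcal/mol barrier in free energy (low modes after Grimme, 1 M) above the reactant at its lowest located minimum at ωB97M-V/def2-TZVP//B3LYP-D3(BJ)/def2-SVP in the gas phase.

Beside these entries we can also place one shift, and going from electronic energy to free energy (low modes after Grimme, 1 M) at B3LYP-D3(BJ)/def2-SVP in the gas phase lowers the barrier, counted from the reactant at its lowest located minimum, by 2.1 kcal/mol.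

That leaves the far end of the path, with the carbene at C8 and dinitrogen gone. The step has a -2.9 kcal/mol reaction energy in electronic energy between the minima at the two ends of the path at ωB97M-V/def2-TZVP//B3LYP-D3(BJ)/def2-SVP in the gas phase.

It also has a 2.4 kcal/mol reaction energy in electronic energy between the minima at the two ends of the path at B3LYP-D3(BJ)/def2-SVP in the gas phase.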